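The forecaster could see the structures, the bonds that change, the level and the medium, and it could see no number of the calculation. The step as drawn is `CC/[CH:6]=[CH:4]\[CH2:3][B:2](C)C>>CC[C@@H:6]([CH:4]=[CH2:3])[B:2](C)C`. As drawn, from left to right, this step is a 1,3-borotropic shift of an allylboron compound. Read from the left, the reactant has an ethyl group on C6, and C6 is drawn double to C4. C4 is bonded to C3, and C3 is bonded to the boron atom B2, which also bears two methyl groups. In the product, B2 stands on C6, and C6 keeps its ethyl group and is bonded to C4, which is now drawn double to C3. B2-C6 forms and B2-C3 breaks, while C4-C6 drops to a single bond and C3-C4 rises to a double bond. The boron atom thus passes from one end of a three-carbon unit to the other.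

The forecaster reasoned that the empty p orbital on boron could reach across the allyl unit to C6. It pictured a bridged transition state, with boron bonded partly to C3 and partly to C6. The forecaster argued that the shift should be intrinsically easy, since the boron orbital would already be positioned to overlap with the alkene. The forecaster thought that the two methyl groups would slightly diminish the acidity of boron, and it expected them to raise the barrier a bit. The forecaster assumed that a bridged geometry would be nearly symmetric by nature. It expected the two partial bonds to be similar in length, and it expected B2-C6 to be slightly shorter than B2-C3. Both were expected to be stretched well beyond a normal carbon-boron bond. The forecaster concluded that the transition state should be central.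

How high is the step, how long are the two bonds to boron at the transition state, and how far have they come there? The account now passes to the calculation. In the energies, what follows is electronic energy at PBE0-D3(BJ)/def2-SVP on geometries from B3LYP-D3(BJ)/def2-SVP in the gas phase wherever nothing else is named, with each barrier counted from the minimum at the reactant end of the path. For the electronic description of the atoms and bonds, charges are IAO charges and bond orders are Wiberg bond orders in the IAO basis, at B3LYP-D3(BJ)/def2-SVP.

The height of the step comes from the calculation as a barrier of 11.3 kcal/mol in electronic energy above the minimum at the reactant end of the path at PBE0-D3(BJ)/def2-SVP//B3LYP-D3(BJ)/def2-SVP in the gas phase. The blind forecast of 17.0 kcal/mol for the barrier in electronic energy above the minimum at the reactant end of the path at PBE0-D3(BJ)/def2-SVP//B3LYP-D3(BJ)/def2-SVP in the gas phase came out 5.7 kcal/mol too high. The two ends of the path are related by a reaction energy in electronic energy between the minima at the two ends of the path at PBE0-D3(BJ)/def2-SVP//B3LYP-D3(BJ)/def2-SVP in the gas phase that comes to 3.2 kcal/mol.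

The geometry comes next. The optimised structures have B2-C3 at 1.59 Å at the reactant end of the path, and then B2-C3 at 1.84 Å at the transition state. The forecast of 2.20 Å for B2-C3 came out 0.36 Å too long. On the far side of the step, the path ends with B2-C6 at 1.59 Å at the product end of the path, and the transition state has B2-C6 at 1.83 Å at the transition state. The forecast of 2.14 Å for B2-C6 came out 0.31 Å too long. B2-C6 at the transition state, 1.83 Å, and B2-C3, 1.84 Å, are about the same.

The charges can be followed atom by atom. The boron atom appears as B2 with a charge of 0.35 e at the reactant end of the path and then as B2 with a charge of 0.18 e at the transition state. The carbon that boron leaves appears as C3 with a charge of -0.38 e at the reactant end of the path and then as C3 with a charge of -0.31 e at the transition state. The carbon that receives boron appears as C6 with a charge of -0.14 e at the reactant end of the path and then as C6 with a charge of -0.16 e at the transition state.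

What remains is the look of the transition state. The path has a single stage. The saddle point has B2-C6 with a bond order of 0.59 at the transition state, along with B2-C3 with a bond order of 0.58. Within the carbon chain it has C3-C4 with a bond order of 1.29, along with C4-C6 with a bond order of 1.24. Measured against the two ends of the path, B2-C6 stands at 61% of its change in bond order, and B2-C3 stands at 43% of its change in bond order. At the transition state, B2-C3 is less advanced than B2-C6. The two forming and breaking bonds have made 52% of their change in bond order on average at the transition state. The blind forecast that the transition state would be central holds: the transition state is central.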